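The forecaster could see the structures and the bonds that change. It could see no number of the calculation. I stand where it stood and start from the drawing.

Here is the step as drawn: `C1COC([CH2:6][C:1](=[O:8])[N-:7][Cl:9])O1>>C1COC([CH2:6][N:7]=[C:1]=[O:8])O1.[Cl-:9]`.

As drawn, from left to right, this step is a Hofmann rearrangement of an N-haloamide anion to an isocyanate and a halide ion.

I read the left side. C1 carries O8 and N7. N7 carries Cl9 and the formal negative charge. C6 is a methylene carbon, joined to C1 on one side and to a ring carbon on the other. The ring has five members, two of them oxygen. Now the right side. N7 sits between C6 and C1, C1 keeps O8, and chloride stands alone. That makes four drawn changes. C6-N7 forms. C6-C1 breaks. N7-Cl9 breaks. C1-N7 rises to a double bond.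

The forecaster reasoned that the nitrogen lone pair would push chloride out as C6 slid over to N7. The forecaster judged a methylene carbon to be a modest migrator. It thought the two oxygens on the neighbouring ring carbon would slightly discourage that migration. The forecaster reasoned that the anionic nitrogen would be a good pusher and chloride a comfortable leaving group. It inferred a barrier from that balance. The forecaster expected N7-Cl9 to be stretched at the transition state because loss of the halide should trigger migration. It pictured C6 roughly midway between C1 and N7. The forecaster reasoned that breaking and forming would be balanced, so the transition state should sit in the middle of the path.

Now the calculation. I start with the bond that forms. The optimised product has C6-N7 at 1.44 Å at the product end of the path. The optimised transition state has C6-N7 at 2.04 Å at the transition state. The forecast of 2.05 Å for C6-N7 was 0.01 Å too long, which counts as a hit.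

Next, the bond to chlorine. The computed reactant has N7-Cl9 at 1.81 Å at the reactant end of the path. Then comes N7-Cl9 at 2.51 Å at the transition state. The forecast of 2.30 Å for N7-Cl9 was 0.21 Å too short.

The carbon-carbon bond is next. I find C6-C1 at 1.54 Å at the reactant end of the path, and then C6-C1 at 1.72 Å at the transition state. C6 thus sits nearer to C1 than the forecaster's roughly midway picture had it.

Lengths are done, and I turn to electrons. Charges are IAO charges and bond orders are Wiberg bond orders in the IAO basis, at B3LYP-D3(BJ)/ma-def2-SVP (with p functions on hydrogen). The transition state carries a bond order of 0.31 for C6-N7 at the transition state, a bond order of 0.57 for C6-C1 and a bond order of 0.26 for N7-Cl9. I take the three bonds one at a time. C6-N7 has covered 30% of the way to its product bond order. C6-C1 has covered 40% of the way to its product bond order. N7-Cl9 has covered 71% of the way to its product bond order. The three forming and breaking bonds have made 47% of their change in bond order on average.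

Where on the path does this saddle point lie? The blind forecast that the transition state would be central holds: the transition state is central. The path has a single stage. At the transition state, C6-N7 is less advanced than N7-Cl9, and at the transition state, N7-Cl9 is further along than C6-C1.

I check the atom that leaves. Chlorine carries a charge of -0.14 e on Cl9 at the reactant end of the path, and then a charge of -0.77 e on Cl9 at the transition state. I check the atom it leaves behind. Nitrogen carries a charge of -0.54 e on N7 at the reactant end of the path, and then a charge of -0.32 e on N7 at the transition state.

I have one question left: how high is the climb? Barriers are counted from the reactant at its lowest located minimum; unless something else is named they are given in free energy (low modes after Grimme, 1 M), in a conductor-like polarizable continuum model of water, at ωB97M-V/def2-TZVP//B3LYP-D3(BJ)/ma-def2-SVP (with p functions on hydrogen); the geometries were optimised in that medium too. Across the step, the calculation has a reaction energy of -41.6 kcal/mol in free energy (low modes after Grimme, 1 M) between the separate, relaxed molecules of the two sides at ωB97M-V/def2-TZVP//B3LYP-D3(BJ)/ma-def2-SVP (with p functions on hydrogen) in a conductor-like polarizable continuum model of water. The continuum comes next. Going from the gas phase to a conductor-like polarizable continuum model of water at B3LYP-D3(BJ)/ma-def2-SVP (with p functions on hydrogen), both on the geometries optimised in a conductor-like polarizable continuum model of water, in electronic energy, lowers the barrier, counted from the reactant at its lowest located minimum, by 4.8 kcal/mol. Now the climb itself, level by level. The barrier in free energy (low modes after Grimme, 1 M) above the reactant at its lowest located minimum in a conductor-like polarizable continuum model of water, always with the saddle point and the minima on both sides as optimised at B3LYP-D3(BJ)/ma-def2-SVP (with p functions on hydrogen), comes to 15.6 kcal/mol at B3LYP-D3(BJ)/ma-def2-SVP (with p functions on hydrogen), 16.8 kcal/mol at B3LYP-D3(BJ)/def2-TZVP, 20.6 kcal/mol at PBE0-D3(BJ)/def2-TZVP, 20.9 kcal/mol at ωB97X-D/def2-TZVP and 21.9 kcal/mol at ωB97M-V/def2-TZVP. The blind forecast of 22.0 kcal/mol for the barrier in free energy (low modes after Grimme, 1 M) above the reactant at its lowest located minimum at ωB97M-V/def2-TZVP//B3LYP-D3(BJ)/ma-def2-SVP (with p functions on hydrogen) in a conductor-like polarizable continuum model of water was 0.1 kcal/mol too high, which counts as a hit.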